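`CC(C)(C)[C@H:5]([CH2:7][N+](=O)[O-])[O:4][CH:9]=[O:8]`

I start with the groups. C5 carries a tert-butyl group, one hydrogen and O4. C7, its neighbour, carries the nitro group and two hydrogens, and H7 is one of those two. O4 links C5 to C9. C9 bears one hydrogen and a double bond to O8. That is the whole ester group.

Here is the step as drawn: `CC(C)(C)[C@H:5]([CH2:7][N+](=O)[O-])[O:4][CH:9]=[O:8]>>CC(C)(C)/[CH:5]=[CH:7]/[N+](=O)[O-].[O:4]=[CH:9][OH:8]`.

As drawn, from left to right, this step is an ester pyrolysis (syn elimination of an acid from a carboxylic or carbonic ester).

Now I read the changes off the two sides. H7 moves from C7 to O8. H7-O8 forms. H7-C7 breaks. C5-O4 breaks. C7-C5 rises to a double bond, and that alkene keeps the tert-butyl group on C5 and the nitro group on C7. O4-C9 rises to a double bond. C9-O8 drops to a single bond. The second product, `[O:4]=[CH:9][OH:8]`, is formic acid, with the former H7 on O8.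

I count round the atoms involved: H7, C7, C5, O4, C9, O8, and back to H7. At the transition state the reacting atoms form a ring of six atoms. What stays open is where the saddle point lies and how the bonds move relative to each other. I take those in turn along the path.

I fix the ground for the energies: the setting, unless another is named: electronic energy, B3LYP-D3(BJ)/def2-SVP, the gas phase, with a barrier measured from the minimum at the reactant end of the path. By bond order is meant the Wiberg bond order in the IAO basis, by charge the IAO charge. The path has a single stage.

I look at H7-O8 and at the two bonds that must break. At 2% of the stretch of the path in which the bonds change, the electronic energy at B3LYP-D3(BJ)/def2-SVP in the gas phase is 7.1 kcal/mol above the minimum at the reactant end of the path, with H7-O8 at 1.80 Å (bond order 0.05), H7-C7 at 1.09 Å (0.86), C5-O4 at 1.53 Å (0.86).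

Where does the transition state lie? The transition state lies at 40% of the stretch of the path in which the bonds change.

How high is that saddle point? The calculation gives a 35.4 kcal/mol barrier at B3LYP-D3(BJ)/def2-SVP in the gas phase, in electronic energy, above the minimum at the reactant end of the path. Beside it stands a 38.9 kcal/mol barrier at ωB97M-V/def2-TZVP//B3LYP-D3(BJ)/def2-SVP in the gas phase, in electronic energy, above the minimum at the reactant end of the path.

How far have H7-O8, H7-C7 and C5-O4 moved at the transition state? The three forming and breaking bonds have made 55% of their change in bond order at the transition state, on average: by that measure (under 40% early, over 60% late) it is central; where it lies on the way, in per cent of the stretch, is another measure.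

What about the two bonds at H7? At the transition state, H7-C7 and H7-O8 are about equally far along.

Do H7-O8 and C5-O4 change together or one after the other? Along the path H7-O8 and C5-O4 change together.

I turn to H7-O8, H7-C7 and C5-O4 once more. At 74% of the stretch of the path in which the bonds change, the electronic energy at B3LYP-D3(BJ)/def2-SVP in the gas phase is 23.3 kcal/mol above the minimum at the reactant end of the path, with H7-O8 at 0.99 Å (bond order 0.76), H7-C7 at 1.86 Å (0.07), C5-O4 at 2.17 Å (0.12). The point at 74% of that stretch is not the path's end: its energy stands 15.7 kcal/mol above the minimum at the product end of the path. The step carries a 7.6 kcal/mol reaction energy at B3LYP-D3(BJ)/def2-SVP in the gas phase, in electronic energy, between the minima at the two ends of the path.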